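In `CO[B:2](OC)[CH2:7][C:9]#[C:1]c1cccnc1.[CH2:5]=[O:6]>>CO[B:2](OC)[O:6][CH2:5][C:1](c1cccnc1)=[C:9]=[CH2:7]`, the bonds to be made are C1-C5 and B2-O6, and the bond to be broken is C7-B2. As drawn, from left to right, this step is a propargylboration of an aldehyde, in which the far end of the triple bond takes the carbonyl carbon over a ring of six. The left side holds two molecules. The boron compound `CO[B:2]([CH2:7][C:9]#[C:1]c1cccnc1)OC` is a dimethyl boronic ester: B2 carries two methoxy groups and the methylene carbon C7. C7 is bonded to C9, and C9 is joined by a triple bond to C1. C1 bears a pyridine ring, attached through a ring carbon with one further ring carbon between it and the ring nitrogen. The partner `[CH2:5]=[O:6]` is formaldehyde, with two hydrogens on C5 and a double bond from C5 to O6. The right side holds one molecule, `[CH2:7]=[C:9]=[C:1]([CH2:5][O:6][B:2](OC)OC)c1cccnc1`, which contains every heavy atom of both reactants. This product is a borate ester. B2 passes from C7 to O6 and has three oxygens around it: the two methoxy oxygens and O6. O6-C5 drops to a single bond, and C5 is a methylene carbon between O6 and C1. C1 is bonded to the pyridine ring, to C5 and to C9. C1-C9 is a triple bond on the left and a double bond on the right. C9-C7 rises to a double bond, and the chain of C1, C9 and C7 is an allene with C9 at its centre and C7 as a methylene end. The bonds named here link B2, C7, C9, C1, C5 and O6 in one closed sequence. Both levels are run on one set of geometries, from B3LYP-D3(BJ)/def2-SVP; a reaction energy is the difference between the separate, relaxed molecules of the two sides; electronic energies in the gas phase are used throughout. The reaction energy of this step is -49.6 kcal/mol at B3LYP-D3(BJ)/def2-SVP, -44.6 kcal/mol at B3LYP-D3(BJ)/def2-TZVP, a shift of +5.0 kcal/mol. Over 34 counted steps of this class, the same change of level shifts the reaction energy by +5.3 kcal/mol in the median, by +4.8 kcal/mol to +6.3 kcal/mol in eight of ten; among those counted, this step lies inside that span. Given a further step of the class, add 5.3 kcal/mol to the value at B3LYP-D3(BJ)/def2-SVP, and the result estimates that step's reaction energy at B3LYP-D3(BJ)/def2-TZVP, allowing 1.0 kcal/mol, as far as that span reaches from the median; the margin is on the shift between the two levels alone, not on how accurate either level is. Worked on this step, -49.6 kcal/mol plus 5.3 kcal/mol makes -44.3 kcal/mol; the value computed at B3LYP-D3(BJ)/def2-TZVP is -44.6 kcal/mol, 0.3 kcal/mol away, inside the margin.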